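Take `[CH:9]#[N+:1][CH2-:3].CO[C:8](C)=[CH2:2]>>CO[C@@:8]1(C)[CH2:3][N:1]=[CH:9][CH2:2]1`: the bonds to make are C9-C2 and C3-C8, and nothing on the drawing breaks outright. The step drawn here, read from left to right, is a 1,3-dipolar cycloaddition of a nitrile ylide to an alkene.

The ylide is `[CH:9]#[N+:1][CH2-:3]`, a bare chain of three heavy atoms with no substituent on it. C9 is its carbon end, carrying one hydrogen and joined to N1 by the triple bond. N1 sits in the middle with the formal positive charge. C3 is the other end, a methylene carbon with the formal negative charge. The alkene is `CO[C:8](C)=[CH2:2]`. Its C2 end is a plain methylene carbon with two hydrogens. Its C8 end carries no hydrogen at all: a methoxy group and a methyl group stand on it, and both stay there through the step.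

What I look at on a drawing like this is which end goes to which. C9, the ylide end with one hydrogen, meets the methylene end of the alkene, and C9-C2 forms. C3, the methylene end of the ylide, meets the substituted alkene carbon, and C3-C8 forms. C2-C8 drops to a single bond. The triple bond of the ylide appears as a double bond in the product, and both formal charges are gone.

The product `CO[C@@:8]1(C)[CH2:3][N:1]=[CH:9][CH2:2]1` is a neutral five-membered ring made of C8, C3, N1, C9 and C2, with a carbon-nitrogen double bond in the ring. C8 now holds the methoxy group, the methyl group and two ring carbons, and it is drawn as a stereocentre.

Barriers from the separated molecules, in electronic energy, in the gas phase, on geometries optimised at B3LYP-D3(BJ)/def2-SVP. 15.5 kcal/mol at M06-2X/def2-TZVP, 15.5 kcal/mol at ωB97M-V/def2-TZVP: this step's barrier moves by 0.0 kcal/mol between the two. That move has a median of -0.2 kcal/mol in its class (102 steps computed alike) and runs from -0.5 kcal/mol to +0.1 kcal/mol in eight of ten: this step lies inside that span. The class's median move, -0.2 kcal/mol, is small: what counts on a next step of this class computed alike is the allowance: the barrier at M06-2X/def2-TZVP with the median added came within 0.3 kcal/mol of the barrier at ωB97M-V/def2-TZVP in eight of ten or more of these steps. Tried on this step: 15.3 kcal/mol expected, 15.5 kcal/mol found at ωB97M-V/def2-TZVP: off by 0.2 kcal/mol, inside the allowance.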